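`C/[N+:5]([O-:8])=[CH:1]/C1CC1.N#CC[CH:4]=[CH2:6]`

Two bonds have to be made in this step: C1-C4 forms between the carbon end of the nitrone and the substituted alkene carbon, and O8-C6 forms between the nitrone oxygen and the terminal methylene end of the alkene. The partners are `C/[N+:5]([O-:8])=[CH:1]/C1CC1` and `N#CC[CH:4]=[CH2:6]`. In the nitrone, C1 carries a cyclopropyl group and is drawn with a double bond to N5, which bears a methyl group, a formal positive charge and the negatively charged O8. In the alkene, C4 carries the cyanomethyl group and is drawn with a double bond to C6. As the new bonds close, C1-N5 drops to a single bond and C4-C6 drops to a single bond. C1, N5 and O8 of one partner join C4 and C6 of the other, so the product `C[N:5]1[O:8][CH2:6][C@H:4](CC#N)[C@@H:1]1C1CC1` holds a five-membered ring, in which the formal charges of the nitrone are gone and C1 and C4 have become adjacent stereocentres. The cyclopropyl ring and the cyano group pass through unchanged. The saddle point located for this step has the exo shape.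

How high does this saddle point lie above the two molecules, and what is the energy of the ring relative to them? A convention is needed for the answer: the level is B3LYP-D3(BJ)/def2-SVP in the gas phase and the energies are given in electronic energy, unless something else is named; a barrier is counted from the separated molecules. The saddle point and the minima on both sides were optimised there, and every other level enters as a single point on those structures. At the geometry's own level the calculation finds a barrier of 9.3 kcal/mol in electronic energy above the separated molecules at B3LYP-D3(BJ)/def2-SVP in the gas phase. For ring formation it gives a reaction energy in electronic energy between the separate, relaxed molecules of the two sides at B3LYP-D3(BJ)/def2-SVP in the gas phase that comes to -28.4 kcal/mol.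

What do the other levels make of the same structures? The level that keeps the basis set of the optimisation comes next, with a barrier of 8.1 kcal/mol in electronic energy above the separated molecules at PBE0-D3(BJ)/def2-SVP//B3LYP-D3(BJ)/def2-SVP in the gas phase. As for the shift, set against B3LYP-D3(BJ)/def2-SVP, PBE0-D3(BJ)/def2-SVP//B3LYP-D3(BJ)/def2-SVP lowers the barrier, counted from the separated molecules, by 1.1 kcal/mol, both in electronic energy in the gas phase. The ring closure there has a reaction energy in electronic energy between the separate, relaxed molecules of the two sides at PBE0-D3(BJ)/def2-SVP//B3LYP-D3(BJ)/def2-SVP in the gas phase that comes to -35.4 kcal/mol.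

The third level changes both parts of its name, and the computed result is a barrier of 12.9 kcal/mol in electronic energy above the separated molecules at M06-2X/6-311+G(d,p)//B3LYP-D3(BJ)/def2-SVP in the gas phase. In the comparison, set against B3LYP-D3(BJ)/def2-SVP, M06-2X/6-311+G(d,p)//B3LYP-D3(BJ)/def2-SVP raises the barrier, counted from the separated molecules, by 3.7 kcal/mol, both in electronic energy in the gas phase. With it comes a reaction energy in electronic energy between the separate, relaxed molecules of the two sides at M06-2X/6-311+G(d,p)//B3LYP-D3(BJ)/def2-SVP in the gas phase that comes to -32.7 kcal/mol.

The fourth level yields a barrier of 16.5 kcal/mol in electronic energy above the separated molecules at ωB97X-D/def2-TZVP//B3LYP-D3(BJ)/def2-SVP in the gas phase. The product side stands at a reaction energy in electronic energy between the separate, relaxed molecules of the two sides at ωB97X-D/def2-TZVP//B3LYP-D3(BJ)/def2-SVP in the gas phase that comes to -29.0 kcal/mol. For the barrier, set against B3LYP-D3(BJ)/def2-SVP, ωB97X-D/def2-TZVP//B3LYP-D3(BJ)/def2-SVP raises the barrier, counted from the separated molecules, by 7.2 kcal/mol, both in electronic energy in the gas phase.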